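`C[C:6]1(C)[CH:5]=[C:7](c2cc(F)cc(F)c2)[CH:9]=[CH:2][S:1]1>>C[C:6](C)=[CH:5]/[C:7](c1cc(F)cc(F)c1)=[CH:9]\[CH:2]=[S:1]`

`C[C:6]1(C)[CH:5]=[C:7](c2ccncc2)[CH:9]=[CH:2][S:1]1>>C[C:6](C)=[CH:5]/[C:7](c1ccncc1)=[CH:9]\[CH:2]=[S:1]`

As drawn, from left to right, either reaction is a six-electron ring opening of a 2H-thiopyran, in which the bond from sulfur to the saturated ring carbon breaks, to an open-chain thiocarbonyl compound with a cis middle double bond.

The single change between the two structures is the group on C7: a 3,5-difluorophenyl ring in the 3,5-difluorophenyl member and a 4-pyridyl ring in the 4-pyridyl member. The 3,5-difluorophenyl group bears fluorine at both positions meta to its link with C7. The 4-pyridyl group has its ring nitrogen para to the carbon bonded to C7. Each reactant contains a six-membered ring of one sulfur and five carbon atoms. Sulfur S1 is bonded to C2 and C6, and the ring runs from C2 through C9, C7 and C5 to C6. C6 is the saturated ring carbon and bears two methyl groups. C5-C7 and C9-C2 are drawn as double bonds. In both reactions, the bond that breaks is S1-C6, and no bond forms between atoms that were unconnected. Along the opened chain, S1-C2 rises to a double bond, C6-C5 rises to a double bond and C7-C9 rises to a double bond. C5-C7 drops to a single bond, and C9-C2 drops to a single bond. C7 is neither end of the breaking bond: C5 lies between C7 and C6, while C9 and C2 lie between C7 and S1. Each product is an open chain with the changed group still on C7. Sulfur forms the thiocarbonyl end of the chain on C2, and C6 with its methyl groups forms the other end.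

Which barrier is the lower is said only for gaps over 1.0 kcal/mol; the numbers compared are electronic energies in the gas phase; for either member a barrier is the height above the reactant at its lowest located minimum; both levels use one set of geometries, optimised at B3LYP-D3(BJ)/def2-SVP. For the 3,5-difluorophenyl member the barrier at M06-2X/def2-TZVP is 28.8 kcal/mol, for the 4-pyridyl member it is 30.5 kcal/mol: the two lie 1.7 kcal/mol apart, and the 3,5-difluorophenyl member has the lower barrier. The 3,5-difluorophenyl member's barrier stands at 30.2 kcal/mol and the 4-pyridyl member's at 31.9 kcal/mol at ωB97M-V/def2-TZVP; the 3,5-difluorophenyl member's is the lower by 1.7 kcal/mol. Set against M06-2X/def2-TZVP, ωB97M-V/def2-TZVP moves the 3,5-difluorophenyl member's barrier by +1.4 kcal/mol and the 4-pyridyl member's by +1.4 kcal/mol; the gap, the 4-pyridyl member's barrier less the 3,5-difluorophenyl member's, stays at +1.7 kcal/mol: unchanged to the tenth. Across 263 counted pairs of 242 reactions in this class, a gap moves by 0.2 kcal/mol in the median where a barrier moves by 1.2 kcal/mol (sizes alone), and by 0.4 kcal/mol or less in eight pairs of ten; where the gap is called at M06-2X/def2-TZVP, in 154 pairs, the order holds at ωB97M-V/def2-TZVP in 148, turns in none and is too close to call in 6; the count takes in this pair too. Turning to a further pair of the class, the estimate of the gap at ωB97M-V/def2-TZVP is the gap at M06-2X/def2-TZVP, to within 0.4 kcal/mol in eight cases of ten; the barriers themselves move at least twice as far: 1.2 kcal/mol in the median against 0.2 kcal/mol; what is counted is what the change of level does to a pair's gap, not the error of either level. With 0.0 kcal/mol, the move of this pair's gap lies within the allowance of 0.4 kcal/mol; the 3,5-difluorophenyl member has the lower barrier at M06-2X/def2-TZVP and at ωB97M-V/def2-TZVP alike: the order holds.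

How often such an estimate holds was counted on some computed cases of the class; for further cases it may hold less often.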